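In `C[N-:9][N+:2]#[C:1]c1ccccc1` a phenyl group sits on C1 and a methyl group on N9, and the drawing places a positive formal charge on N2 and a negative one on N9. C1 is joined to N2 by a triple bond and N2 to N9 by a single bond. The phenyl ring is attached to C1 through one of its six carbons. The partner, `CC(=O)[C:6]#[CH:8]`, is a ketone whose triple bond joins C6 and C8. The acetyl group sits directly on C6, and C8 bears one hydrogen. The carbonyl carbon of that group is the direct neighbour of C6, and it carries the oxygen and a methyl group. Two bonds form, C1-C6 between the two substituted carbons and N9-C8 between the negatively charged nitrogen of the drawing and the hydrogen-bearing carbon. No bond is drawn as breaking. The product, `CC(=O)[c:6]1[c:1](-c2ccccc2)[n:2][n:9](C)[cH:8]1`, has as its new feature a ring of five atoms. C1-N2 and C6-C8, triple in the reactants, now stand in that ring, and no formal charge remains on N2 or N9.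

For this reaction's class there is a card (a summary in numbers, counted over reactions of one class), made from 31 reactions that we computed ourselves; as drawn, each is a 1,3-dipolar cycloaddition of a nitrile imine to an alkyne; without exception they pair a nitrile imine with a terminal alkyne; the card takes, of each reaction, the path that bonds the substituted carbon of the alkyne to the carbon end of the dipole. Electronic energies throughout, at ωB97M-V/def2-TZVP//B3LYP-D3(BJ)/def2-SVP in the gas phase; barriers are measured from the complex of the two partners. With 12.0 kcal/mol as their median, eight of ten of the card's barriers fall between 9.3 kcal/mol and 14.0 kcal/mol. On its own members, one left out at a time, the card's estimate errs by 1.7 kcal/mol on the mean and stays within two kcal/mol for 65% of them. For this reaction, left out of the count, the card says 12.0 kcal/mol. Calculated, this reaction's barrier is 6.9 kcal/mol. That lies under the lower end of the span of the card's middle eight tenths. Estimate and calculation lie 5.1 kcal/mol apart, the estimate too high; on the mean the card errs by 1.7 kcal/mol, so this miss is the larger. At the saddle point, the card has C1-C6 between 2.32 Å and 2.47 Å in eight of ten reactions and estimates 2.37 Å; calculated: 2.55 Å; the card has N9-C8 between 2.27 Å and 2.48 Å in eight of ten reactions and estimates 2.39 Å; calculated: 2.20 Å.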